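The question: how does the step `CCC[CH2:9][OH:1].C[C:2](CC(F)F)=[O:4]>>CCC[CH:9]=[O:1].C[C@@H:2](CC(F)F)[OH:4]` run, from the structures to its barrier and its energy balance?

C9 carries a propyl chain, the hydroxyl oxygen O1 and H9, and H1 sits on O1. C2 carries a methyl group, the carbonyl oxygen O4 and a methylene group that bears a difluoromethyl group. The step drawn here, read from left to right, is an uncatalysed transfer of two hydrogens from an alcohol to a carbonyl group. H9 moves from C9 to C2 and H1 moves from O1 to O4. Thus H9-C2 and H1-O4 form, H9-C9 and O1-H1 break, C9-O1 rises to a double bond, and C2-O4 drops to a single bond.

The forecaster reasoned that with no metal or acid present the whole burden would rest on a neutral cyclic transition state. It thought that the difluoromethyl group should make C2 more willing to accept the hydride and lower the barrier somewhat. It reasoned that a primary alcohol should give up its hydride less readily than a secondary one, and it judged that these effects would roughly cancel. It argued that the oxygen-hydrogen bond would be the easier one to stretch, so H1-O4 should change before H9-C9. It expected both hydrogens to be in flight at a single saddle, so the path should run in one stage. The forecaster expected a transition state that would be central.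

For the path itself, unless something else is named, an energy here is an electronic energy at B3LYP-D3(BJ)/def2-SVP in the gas phase and a barrier is counted from the complex of the two partners. By bond order is meant the Wiberg bond order in the IAO basis, by charge the IAO charge. Take the atoms H9 and H1: 23% of the way along the stretch of the path in which the bonds change, the electronic energy at B3LYP-D3(BJ)/def2-SVP in the gas phase lies 18.2 kcal/mol above the complex of the two partners; H9-C2 measures 1.71 Å (bond order 0.10), H1-O4 measures 1.51 Å (0.15), H9-C9 measures 1.12 Å (0.83), O1-H1 measures 0.98 Å (0.72).

Where does the transition state lie? The transition state is reached at 49% of the stretch of the path in which the bonds change. By the bond orders there, the blind forecast that the transition state would be central holds: the four forming and breaking bonds have made 50% of their change in bond order at the transition state, on average: by that measure (under 40% early, over 60% late) it is central; where it lies on the way, in per cent of the stretch, is another measure. H9-C2, H1-O4, H9-C9 and O1-H1 are about equally far along at the transition state.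

How high is that saddle? The calculation gives a barrier of 35.9 kcal/mol at ωB97M-V/def2-TZVP//B3LYP-D3(BJ)/def2-SVP in the gas phase, in electronic energy, above the complex of the two partners. Beside it stands a barrier of 31.0 kcal/mol at B3LYP-D3(BJ)/def2-SVP in the gas phase, in electronic energy, above the complex of the two partners. The blind forecast of 34.0 kcal/mol for the barrier in electronic energy above the complex of the two partners at B3LYP-D3(BJ)/def2-SVP in the gas phase came out 3.0 kcal/mol too high.

Do the bonds change together or one after the other? The blind forecast that H1-O4 would change before H9-C9 along the path stays open: the calculation does not settle it. For the course of the bonds, the forecast that the path would run in one stage holds: along the path the bonds change in one stage.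

The same atoms H9 and H1 come next: 98% of the way along the stretch of the path in which the bonds change, the electronic energy at B3LYP-D3(BJ)/def2-SVP in the gas phase lies 14.4 kcal/mol above the complex of the two partners; H9-C2 measures 1.11 Å (bond order 0.86), H1-O4 measures 0.98 Å (0.77), H9-C9 measures 1.79 Å (0.07), O1-H1 measures 1.68 Å (0.10). From the point at 98% of that stretch the energy has 13.5 kcal/mol yet to fall to the minimum at the product end of the path. The calculation finds a reaction energy of 0.9 kcal/mol at B3LYP-D3(BJ)/def2-SVP in the gas phase, in electronic energy, between the minima at the two ends of the path.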